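Two bonds have to be made in `COC(=O)[CH:3]=[N+:4]=[N-:5].C/[CH:1]=[N:7]/C>>COC(=O)[C@@H:3]1[N:4]=[N:5][N:7](C)[C@H:1]1C`: C3-C1 and N5-N7. The step drawn here, read from left to right, is a 1,3-dipolar cycloaddition of a diazo compound to an imine.

The diazo partner, `COC(=O)[CH:3]=[N+:4]=[N-:5]`, is the methyl ester of diazoacetic acid. Its carbon C3 carries one hydrogen, the ester group and the diazo unit, a chain of the three atoms C3, N4 and N5, drawn with a positive formal charge on the middle atom N4 and a negative formal charge on the terminal atom N5. The imine partner, `C/[CH:1]=[N:7]/C`, has its double bond between C1 and N7. C1 carries one hydrogen and a methyl group, N7 carries a methyl group, and the two methyl groups are drawn trans across that double bond.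

Each end of the diazo unit meets one atom of the imine double bond: the carbon end C3 meets the carbon C1, and the nitrogen end N5 meets the imine nitrogen N7. No atom leaves, and both nitrogens of the diazo unit stay in the product. In the same step, C3-N4 drops to a single bond and C1-N7 drops to a single bond. Between N4 and N5 a double bond is drawn on both sides of the arrow.

The product, `COC(=O)[C@@H:3]1[N:4]=[N:5][N:7](C)[C@H:1]1C`, carries no formal charges and holds a new five-membered ring of two carbons and three nitrogens, closed by C3-C1 and N5-N7. The ester group stays on C3, the methyl group stays on C1, and the methyl group stays on N7, with C3 and C1 drawn as stereocentres.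

Both barriers are electronic energies in the gas phase, counted from the separated molecules, on geometries from B3LYP-D3(BJ)/def2-SVP. This step's barrier is 26.1 kcal/mol at M06-2X/def2-TZVP and 23.9 kcal/mol at ωB97M-V/def2-TZVP: it moves by -2.2 kcal/mol. For that change the class's median is -1.8 kcal/mol over 61 steps computed alike; eight of ten lie between -2.4 kcal/mol and -0.9 kcal/mol; this step lies inside that span. A next step of this class computed alike: its barrier at M06-2X/def2-TZVP plus the class's median, give or take 0.9 kcal/mol, is what to expect at ωB97M-V/def2-TZVP: it held in eight of ten or more of these steps. For this step the sum is 24.3 kcal/mol and the barrier at ωB97M-V/def2-TZVP 23.9 kcal/mol: 0.4 kcal/mol apart, within the allowance; taken as it is, the barrier at M06-2X/def2-TZVP misses that at ωB97M-V/def2-TZVP by 2.2 kcal/mol; this step is itself among the 61 steps counted.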